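How high is the barrier of the step `CO[C:8]([CH:7]=[CH2:2])=[CH2:5].N#Cc1cccc([CH:3]=[O:1])c1>>CO[C:8]1=[CH:7][CH2:2][C@H:3](c2cccc(C#N)c2)[O:1][CH2:5]1` at each of three levels of theory, and what reaction energy belongs to it?

C2-C3 and C5-O1 have to be made, and these two new bonds join the molecules. Nothing leaves: every atom of both molecules ends up in the product. C3-O1 drops to a single bond. C2-C7 drops to a single bond, and so does C8-C5, while C7-C8 rises to a double bond. The methylene end C2 bonds to the carbonyl carbon C3, which carries the aryl ring with its cyano group, and the other methylene end C5 bonds to the carbonyl oxygen O1. The methoxy group stays on C8. The step drawn here, read from left to right, is a hetero-Diels-Alder reaction of a diene with a heterodienophile. At the saddle point the reacting atoms form a ring of six atoms, and the shape is exo.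

How high does that saddle point lie, and how far does the number differ from level to level? The saddle point and the minima on both sides were optimised at B3LYP-D3(BJ)/def2-SVP, and every other level here is a single point on those geometries. The level is B3LYP-D3(BJ)/def2-SVP in the gas phase, the energies are given in electronic energy and a barrier is counted from the separated molecules, unless something else is named. On those structures the calculation finds a barrier that comes to 24.8 kcal/mol above the separated molecules, in electronic energy at B3LYP-D3(BJ)/def2-SVP in the gas phase. A single point on the same structures brings a barrier that comes to 24.5 kcal/mol above the separated molecules, in electronic energy at PBE0-D3(BJ)/def2-TZVP//B3LYP-D3(BJ)/def2-SVP in the gas phase. The remaining level assigns the saddle point a barrier that comes to 31.3 kcal/mol above the separated molecules, in electronic energy at ωB97X-D/def2-TZVP//B3LYP-D3(BJ)/def2-SVP in the gas phase.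

Now the product side: how does the product stand against the two starting molecules? The optimised minima have a reaction energy of -23.9 kcal/mol between the separate, relaxed molecules of the two sides, in electronic energy at B3LYP-D3(BJ)/def2-SVP in the gas phase. The next single point assigns them a reaction energy of -28.1 kcal/mol between the separate, relaxed molecules of the two sides, in electronic energy at PBE0-D3(BJ)/def2-TZVP//B3LYP-D3(BJ)/def2-SVP in the gas phase. The remaining one brings a reaction energy of -24.2 kcal/mol between the separate, relaxed molecules of the two sides, in electronic energy at ωB97X-D/def2-TZVP//B3LYP-D3(BJ)/def2-SVP in the gas phase.

What shift does each single point make in the barrier, taken in the same order of levels? With B3LYP-D3(BJ)/def2-SVP as the reference, PBE0-D3(BJ)/def2-TZVP//B3LYP-D3(BJ)/def2-SVP moves the barrier, counted from the separated molecules, by no more than 0.3 kcal/mol, in electronic energy in the gas phase: the two values count as about the same. Turning to the remaining level, with B3LYP-D3(BJ)/def2-SVP as the reference, ωB97X-D/def2-TZVP//B3LYP-D3(BJ)/def2-SVP gives a barrier, counted from the separated molecules, that is 6.5 kcal/mol higher, in electronic energy in the gas phase.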